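Two bonds have to be made in `CC(=O)[N-:1]/[N+:8](C)=[N:5]/C.c1cncc([C:6]#[CH:4])c1>>CC(=O)[N:1]1[N:8](C)[N:5](C)[CH:4]=[C:6]1c1cccnc1`: N5-C4 and N1-C6. Nothing has to break as drawn. N5-N8 drops to a single bond. C4-C6 goes from a triple bond to a double bond.

As drawn, from left to right, this step is a 1,3-dipolar cycloaddition of an azimine to an alkyne.

I read the ends of each partner. N1 carries the acetyl group and the negative charge. N8 carries a methyl group and the positive charge. N5 carries the other methyl group. On the other molecule, C4 is the end with the hydrogen and C6 holds the pyridine ring. So N5 joins the carbon with the hydrogen, and N1 joins the carbon with the ring. The product has a ring of five atoms: N1, N8, N5, C4 and C6. At the saddle point, these reacting atoms form a ring of five atoms.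

Now the geometries. The saddle point and the minima on both sides were optimised at B3LYP-D3(BJ)/def2-SVP. Every other level is a single point on those geometries. Three things are open. How high is the barrier at each level? What is the reaction energy at each level? How far does each barrier stand from the one at the geometry's own level?

I need a convention for the energies: what follows is electronic energy at B3LYP-D3(BJ)/def2-SVP in the gas phase wherever nothing else is named, with each barrier counted from the separated molecules. I begin with the geometry's own level, where the calculation gives a barrier in electronic energy above the separated molecules at B3LYP-D3(BJ)/def2-SVP in the gas phase that comes to 5.9 kcal/mol. The first single point yields a barrier in electronic energy above the separated molecules at M06-2X/6-311+G(d,p)//B3LYP-D3(BJ)/def2-SVP in the gas phase that comes to 12.7 kcal/mol. The second brings a barrier in electronic energy above the separated molecules at ωB97X-D/6-311+G(d,p)//B3LYP-D3(BJ)/def2-SVP in the gas phase that comes to 12.8 kcal/mol. The third comes out with a barrier in electronic energy above the separated molecules at ωB97M-V/def2-TZVP//B3LYP-D3(BJ)/def2-SVP in the gas phase that comes to 14.5 kcal/mol.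

Now I turn to the whole step, from the two molecules to the ring. Here I have a reaction energy in electronic energy between the separate, relaxed molecules of the two sides at B3LYP-D3(BJ)/def2-SVP in the gas phase that comes to -66.0 kcal/mol. The first single point yields a reaction energy in electronic energy between the separate, relaxed molecules of the two sides at M06-2X/6-311+G(d,p)//B3LYP-D3(BJ)/def2-SVP in the gas phase that comes to -63.7 kcal/mol. The second brings a reaction energy in electronic energy between the separate, relaxed molecules of the two sides at ωB97X-D/6-311+G(d,p)//B3LYP-D3(BJ)/def2-SVP in the gas phase that comes to -64.6 kcal/mol. The third comes out with a reaction energy in electronic energy between the separate, relaxed molecules of the two sides at ωB97M-V/def2-TZVP//B3LYP-D3(BJ)/def2-SVP in the gas phase that comes to -64.2 kcal/mol.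

That leaves the third question, and I keep the same order of levels. For the first single point, going from B3LYP-D3(BJ)/def2-SVP to M06-2X/6-311+G(d,p)//B3LYP-D3(BJ)/def2-SVP, in electronic energy in the gas phase, raises the barrier, counted from the separated molecules, by 6.7 kcal/mol. For the second, going from B3LYP-D3(BJ)/def2-SVP to ωB97X-D/6-311+G(d,p)//B3LYP-D3(BJ)/def2-SVP, in electronic energy in the gas phase, raises the barrier, counted from the separated molecules, by 6.9 kcal/mol. For the third, going from B3LYP-D3(BJ)/def2-SVP to ωB97M-V/def2-TZVP//B3LYP-D3(BJ)/def2-SVP, in electronic energy in the gas phase, raises the barrier, counted from the separated molecules, by 8.5 kcal/mol.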